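`C[C:7](C)=[S+:2][O-:4].O=C/[CH:1]=[CH:9]/C(F)(F)F>>C[C:7]1(C)[S:2][O:4][C@H:1](C=O)[C@H:9]1C(F)(F)F`

`C[C:7](C)=[S+:2][O-:4].O=C/[CH:1]=[CH:9]/c1ccco1>>C[C:7]1(C)[S:2][O:4][C@@H:1](C=O)[C@@H:9]1c1ccco1`

The two reactions drawn here belong to one class: read from left to right, each is a 1,3-dipolar cycloaddition of a sulfine (a thiocarbonyl oxide) to an alkene.

The trifluoromethyl member and the 2-furyl member share one partner, the sulfine, and one kind of alkene. In the sulfine, C7 carries two methyl groups and stands double-bonded to S2; S2 carries the positive charge and O4, singly bonded to S2, the negative one. The alkene has a double bond C9-C1, with a formyl group on C1. In both reactions two bonds form: C7-C9 and O4-C1. C7-S2 drops to a single bond, and C9-C1 drops to a single bond. As drawn, no bond breaks, and the charges on S2 and O4 are gone in the product. The one group that is changed sits on C9: a trifluoromethyl group in the trifluoromethyl member, and a furan ring, joined through the ring carbon next to its oxygen, in the 2-furyl member. C9 is an alkene carbon that gains a bond, and the changed group stands directly on it. Each product is a saturated ring of five atoms, C7, S2, O4, C1 and C9, with the two methyl groups on C7, the formyl group on C1 and the changed group on C9.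

Gaps of 1.0 kcal/mol or less are left uncalled; electronic energy and the level B3LYP-D3(BJ)/def2-SVP apply to every barrier here; one set of geometries, from the gas phase, serves both media; either member's barrier starts from the separated molecules. Each member's transition state is the endo one; the exo paths are not compared here.

In the gas phase the barrier is 10.1 kcal/mol for the trifluoromethyl member and 15.0 kcal/mol for the 2-furyl member: the trifluoromethyl member has the lower barrier, by 4.9 kcal/mol.

The trifluoromethyl member's barrier stands at 11.5 kcal/mol and the 2-furyl member's at 16.9 kcal/mol in a conductor-like polarizable continuum model of toluene; the trifluoromethyl member's is the lower by 5.4 kcal/mol.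

The barriers move by +1.4 kcal/mol for the trifluoromethyl member and by +1.9 kcal/mol for the 2-furyl member between the gas phase and the conductor-like model of toluene; the 2-furyl member's barrier less the trifluoromethyl member's makes a gap of +4.9 kcal/mol before the change and of +5.4 kcal/mol after, a move of 0.5 kcal/mol.

For the 436 pairs counted in this class, which 356 reactions make up, a barrier's move has a median size of 1.2 kcal/mol, a gap's move one of 0.3 kcal/mol, and eight of ten gaps move by no more than 0.6 kcal/mol; counted over the 297 pairs whose gap is called in the gas phase: the same order in the conductor-like model of toluene in 272, the other order in none, too close to call in 25; this pair is one of those counted.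

Turning to a further pair of the class, carry the gap over from the gas phase to the conductor-like model of toluene unchanged and allow 0.6 kcal/mol, which covers eight cases of ten; against a gap's 0.3 kcal/mol, a barrier's own median move is 1.2 kcal/mol: twice as much or more; these numbers are on the change of medium alone, not on how true the continuum model is.

This pair's own move of the gap, 0.5 kcal/mol, lies within the 0.6 kcal/mol that covers eight cases of ten; the order of the two holds, with the trifluoromethyl member the lower in the gas phase as in the conductor-like model of toluene.

How often such an estimate holds was counted on some computed cases of the class; for further cases it may hold less often.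

The def2-SVP basis is too small for the bonds of oxidised sulfur. On the same geometries the more reliable ωB97M-V/def2-TZVP gives gas-phase barriers of 22.3 kcal/mol for the trifluoromethyl member and 25.7 kcal/mol for the 2-furyl member.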